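`[CH2:8]=[O+:5][O-:6].O=C[C:1](Cl)=[CH2:7]`

In the alkene partner, C1 carries a chlorine atom and an aldehyde group, and its neighbour across the double bond, C7, is a methylene end with two hydrogens. In the other partner, a carbonyl oxide, the methylene carbon C8 is doubly bonded to O5. O5 bears a formal positive charge and is singly bonded to O6, which bears a formal negative charge. The reaction as drawn is `[CH2:8]=[O+:5][O-:6].O=C[C:1](Cl)=[CH2:7]>>O=C[C@:1]1(Cl)[CH2:8][O:5][O:6][CH2:7]1`. Setting the two sides of the arrow against each other shows where the atoms go. The chain of C8, O5 and O6 has C8 and O6 as its two ends, and each of these ends acquires a bond to one alkene carbon. The new bond C8-C1 forms at the carbon that bears the chlorine atom and the aldehyde group. The new bond O6-C7 forms at the methylene end of the alkene. C8-O5 drops to a single bond, and C1-C7 drops to a single bond. The oxygen-oxygen bond is a single bond on both sides of the arrow and becomes part of the ring. The product is thus a five-membered ring of three carbon atoms and two adjacent oxygen atoms, and it carries no formal charges. In that ring C1 stands between two methylene groups, C7 and C8, and each of these is bonded to one ring oxygen. The chlorine atom and the aldehyde group stay on C1 as substituents. Read as a whole, this is a cycloaddition of a three-atom chain across a carbon-carbon double bond, and its saddle point has an endo shape, with the aldehyde carbonyl group s-cis to the reacting C1-C7 double bond. No structure was relaxed in a solvent: each number there rests on single points at the gas-phase geometries and is set against the gas phase; energies are electronic, at B3LYP-D3(BJ)/def2-SVP, the barrier counted from the complex of the two partners; 0.5 kcal/mol or less counts as about the same. The calculation gives this step a barrier of 0.1 kcal/mol in the gas phase. For acetonitrile, the conductor-like model raises the barrier by 0.3 kcal/mol; SMD raises it by 0.1 kcal/mol: both count as about the same as in the gas phase. For toluene, the conductor-like model raises the barrier by 0.1 kcal/mol; SMD leaves it unchanged to the tenth of a kcal/mol: both count as about the same as in the gas phase. Acetonitrile and toluene leave the barrier about where the other does, 0.2 kcal/mol apart, both in the conductor-like model. Charges are IAO charges. The labelled atoms are C8, O5 and O6 of the carbonyl oxide and C1 and C7 of the alkene: C8-C1 and O6-C7 are the new bonds, and C8-O5 and C1-C7 each drop to a single bond. At the transition state the labelled atoms bear about as much charge, signs aside, as at the reactant end of the path. Of every 100 steps computed alike whose labelled atoms bear about as much charge, signs aside, at the transition state, acetonitrile in the conductor-like model lowers the barrier in 51, leaves it about the same in 33 and raises it in 16: this step is one of the 33 with about the same barrier; in SMD acetonitrile leaves this step's barrier about the same.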